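Student: How high is the barrier when this pyrrole closes across its ring, and what margin should I keep on a further step of the same class?

Tutor: Let us start with the drawing, `O[c:5]1[c:6](O)[c:2](O)[nH][cH:8]1>>O[C:5]1=[C:6](O)[C@:2]2(O)N[C@H:8]12`, where a hydroxyl group sits on C2 and a hydrogen on C8, and both carbons are bonded to the ring nitrogen. In this step, as in every member of its class, a carbon-carbon bond forms, an aromatic carbon-carbon bond becomes a double bond, two aromatic carbon-carbon bonds become single bonds and two aromatic carbon-nitrogen bonds become single bonds; the members are steps that start from one molecule, all from two public data sets and recomputed here. In the steps of one class the same bonds change and the same ones share an atom; the members have at most 9 non-hydrogen atoms. The reactant is a five-membered aromatic ring of one nitrogen and four carbons, and the nitrogen carries a hydrogen of its own. Reading the ring in order, the nitrogen is bonded to C2, C2 to C6, C6 to C5, C5 to C8, and C8 back to the nitrogen. C5 and C6 each carry a hydroxyl group. The new bond is C2-C8, which forms between the two neighbours of the nitrogen. C2-C6 drops to a single bond. C6-C5 rises to a double bond. C5-C8 drops to a single bond. The product, an isomer of the reactant, holds two new rings that share C2-C8: a three-membered ring of C2, C8 and the nitrogen, and a four-membered ring of C2, C6, C5 and C8. C2 now bears its hydroxyl group, the nitrogen, C6 and C8, all by single bonds, and C8 bears its hydrogen, the nitrogen, C2 and C5 in the same way. The two barriers are taken from the minimum at the reactant end of the path; one level serves throughout, B3LYP-D3(BJ)/def2-SVP in the gas phase, for geometries and harmonic frequencies too; in this class one molecule passes through the saddle point. The zero-point energy is the vibrational energy left at absolute zero; the saddle point's share less the starting point's is added to the electronic barrier. For this step the calculation gives 86.9 kcal/mol in electronic energy and 85.1 kcal/mol with zero-point energy: its correction is -1.8 kcal/mol. The class is counted over 58 steps: their median correction is -2.4 kcal/mol, and four in five of them fall between -2.9 kcal/mol and -1.6 kcal/mol; the step told here lies inside that range. Taking 2.4 kcal/mol off the electronic barrier of each of these steps gave the one with zero-point energy to within 0.8 kcal/mol in at least four cases in five: the margin to keep. 86.9 kcal/mol less 2.4 kcal/mol leaves 84.5 kcal/mol; computed: 85.1 kcal/mol; the gap, 0.6 kcal/mol, lies inside the margin.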